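`c1ccc(O[C@@H:6]([CH2:9][CH:5]=[CH2:1])[CH:7]=[CH2:3])cc1>>c1ccc(O/[CH:6]=[CH:7]\[CH2:3][CH2:1][CH:5]=[CH2:9])cc1`

`CC(C)(C)O[C@H:6]([CH2:9][CH:5]=[CH2:1])[CH:7]=[CH2:3]>>CC(C)(C)O/[CH:6]=[CH:7]\[CH2:3][CH2:1][CH:5]=[CH2:9]`

The two reactions shown share their class: either one, taken from left to right as drawn, is a Cope rearrangement.

The phenoxy member and the tert-butoxy member share six labelled carbons, C1, C5, C9, C6, C7 and C3, and the bond changes among these carbons are identical in the two reactions. On the left-hand side of each reaction stands an open-chain ether whose six labelled carbons are linked in the order C1, C5, C9, C6, C7, C3, with methylene ends at C1 and C3. On the right-hand side stands an isomeric open-chain ether, whose labelled carbons are linked in the order C9, C5, C1, C3, C7, C6. C1-C3 forms as a new single bond between the two methylene ends of the left-hand chain. C9-C6 breaks. C5-C9 rises to a double bond, and so does C6-C7. C1-C5 drops to a single bond, and so does C7-C3. The one group changed from one member to the other is the group bound through oxygen to C6: phenoxy in the phenoxy member, tert-butoxy in the tert-butoxy member. On both sides this group sits directly on C6, an atom whose bonds change. C6 is an inner carbon of the chain on the left-hand side and an end of the chain on the right-hand side.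

Right-hand side less left-hand side, taken between the reactant and the product, each at its lowest located minimum: that is either member's reaction energy; the four numbers rest on the structures optimised in the gas phase; lower means more negative or less positive, and a lower member is named only where the two differ by more than 1.0 kcal/mol; only the medium changes; the reaction energies stay electronic and at B3LYP-D3(BJ)/def2-SVP.

In the gas phase the reaction energy of the phenoxy member is -3.9 kcal/mol and that of the tert-butoxy member -5.0 kcal/mol; the two differ by 1.1 kcal/mol, with the tert-butoxy member the lower.

In a conductor-like polarizable continuum model of toluene, -3.5 kcal/mol is computed as the reaction energy of the phenoxy member, -4.9 kcal/mol as that of the tert-butoxy member, so that the tert-butoxy member lies 1.4 kcal/mol lower.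

Subtracting the phenoxy member's reaction energy from the tert-butoxy member's gives the energy of a formal exchange: the tert-butoxy member's reaction forwards, the phenoxy member's backwards.

The step from the gas phase to the conductor-like model of toluene changes the reaction energy of the phenoxy member by +0.4 kcal/mol and that of the tert-butoxy member by +0.1 kcal/mol; the difference between the two changes by 0.3 kcal/mol, from -1.1 kcal/mol to -1.4 kcal/mol.

For this class the count runs over 218 pairs, which draw on 172 reactions: a reaction energy shifts by 0.1 kcal/mol in the median, a difference by 0.2 kcal/mol (sizes only); eight in ten differences change by 0.4 kcal/mol at most; ranking is possible in the gas phase for 157 pairs: in the conductor-like model of toluene the ranking comes out the same in 153, opposite in none, too close to call in 4; this pair was itself counted.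

In the case of one more pair from this class, estimate the difference in the conductor-like model of toluene by the one in the gas phase; eight times out of ten the two lie within 0.4 kcal/mol; the lower member stays the lower in 153 of 157 pairs that can be ranked; in this class one reaction energy alone shifts no more than a difference changes: 0.1 kcal/mol against 0.2 kcal/mol in the median; the accuracy of the continuum model is not what these counts test.

In this pair the difference changes by 0.3 kcal/mol, within the rule's 0.4 kcal/mol; and the tert-butoxy member keeps the lower reaction energy from the gas phase to the conductor-like model of toluene.

How often such an estimate holds was counted on some computed cases of the class; for further cases it may hold less often.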